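`c1ccc(/[CH:9]=[CH:7]\[O:8][CH2:3][CH:4]=[CH2:1])cc1>>c1ccc([C@H:9]([CH2:1][CH:4]=[CH2:3])[CH:7]=[O:8])cc1`

`CC/[CH:9]=[CH:7]\[O:8][CH2:3][CH:4]=[CH2:1]>>CC[C@@H:9]([CH2:1][CH:4]=[CH2:3])[CH:7]=[O:8]`

One class holds both reactions shown: taken from left to right as drawn, either one is a Claisen-type [3,3]-sigmatropic rearrangement of an allyl vinyl or allyl aryl ether, sulfide or amine.

One group is swapped between these two substrates: the phenyl member has a phenyl ring on C9, the ethyl member an ethyl group there. On the left-hand side of each reaction stands an ether: O8 links an allyl chain at C3, with C4 and C1 making up its double bond, to a vinyl carbon, C7, whose double bond runs to C9. On the right-hand side stands an aldehyde: C7 is the carbonyl carbon, and C9 is bonded to C7, to C1, to one hydrogen and to the swapped group. Reading the two sides against each other gives one set of changes for both members. C9-C1 is a new bond, and O8-C3 is lost. C7-O8 rises to a double bond, as does C3-C4. C9-C7 drops to a single bond, as does C4-C1. The phenyl ring and the ethyl group sit directly on C9 on both sides, so the swapped group stands on an atom whose bonds change: a doubly bonded carbon on the left, a carbon with four single bonds on the right.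

The structures of reactants and products were optimised once, in the gas phase, and both media use them; what is compared throughout is the electronic reaction energy at B3LYP-D3(BJ)/def2-SVP; lower means more negative or less positive, and a lower member is named only where the two differ by more than 1.0 kcal/mol; for both members the reaction energy is taken between the reactant and the product, each at its lowest located minimum, right-hand side less left-hand side.

Taken in the gas phase, the reaction energy is -13.6 kcal/mol in the phenyl member's case and -18.2 kcal/mol in the ethyl member's: a difference of 4.6 kcal/mol, and the ethyl member lies lower.

The phenyl member's reaction energy in a conductor-like polarizable continuum model of acetonitrile amounts to -14.4 kcal/mol, the ethyl member's to -19.4 kcal/mol, so that the ethyl member lies 5.0 kcal/mol lower.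

The difference, the ethyl member's reaction energy less the phenyl member's, is what a formal exchange would cost or give: the ethyl member's reaction forwards together with the phenyl member's backwards.

From the gas phase to the conductor-like model of acetonitrile, -0.8 kcal/mol is the shift of the phenyl member's reaction energy and -1.2 kcal/mol that of the ethyl member's: the difference goes from -4.6 kcal/mol to -5.0 kcal/mol, a change of 0.4 kcal/mol.

For 1,477 pairs from 1,515 reactions of the class, the median shift of a reaction energy is 1.1 kcal/mol in size, the median change of a difference 0.5 kcal/mol; eight in ten differences change by 1.1 kcal/mol or less; for the 1,083 pairs that can be ranked in the gas phase, the ranking in the conductor-like model of acetonitrile is the same in 952, reversed in none and too close to call in 131; this pair is part of that count.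

If the pair is a new one of this class, the difference in the conductor-like model of acetonitrile can be put equal to the one in the gas phase, a rule that is off by 1.1 kcal/mol or less eight times out of ten; the ranking is kept in 952 of 1,083 ranked pairs; for a single reaction energy the median shift is 1.1 kcal/mol, two times the difference's 0.5 kcal/mol or more; agreement between the two settings is counted; the accuracy of the continuum model is a separate matter.

This pair: a change of 0.4 kcal/mol in the difference, within the 1.1 kcal/mol that covers eight pairs in ten; the ranking is the same both times: the ethyl member lies lower in the gas phase and in the conductor-like model of acetonitrile.

How often such an estimate holds was counted on some computed cases of the class; for further cases it may hold less often.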